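Question: for the loss of dihydrogen and carbon monoxide from `O=CN1CC1`, what does a forecast made from the structures alone say about the saddle point and the barrier, and what does the calculation give?

The forecaster thought at once of how many bonds must be reorganised in one transition state, and it reasoned that so extensive a change should cost a very large amount of energy. The forecaster argued that the bond between the formyl carbon and the nitrogen would be strengthened by conjugation of the nitrogen lone pair with the carbonyl group, so that breaking it should cost more than breaking an ordinary single bond. The forecaster reasoned that both hydrogens sit on carbon and that neither would be acidic or hydridic enough to make the transfer easy. It reasoned that the two bonds from carbon to hydrogen should stretch a long way before the hydrogens find each other. The forecaster expected the hydrogen-hydrogen distance to be close to its final value at the transition state. From these points the forecaster concluded that the transition state should be late.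

The labelled reaction is `C1[N:1]([CH:9]=[O:8])[CH2:6]1>>[H][H].C1[N:1]=[CH:6]1.[O+:8]#[C-:9]`. As drawn, C9-H9, C6-H6 and C9-N1 break, and H9-H6 forms. N1-C6 rises to a double bond in the three-membered ring of the product `C1=NC1`. At the saddle point the reacting atoms form a ring of five atoms.

The saddle point and the energies at ωB97X-D3/def2-TZVP are those of the data set of Grambow, Pattanaik and Green: enthalpies in the gas phase, each side as the set optimised it, the molecules of a side together as one complex. The set checked that the motion of the imaginary mode fits the bonds that change and reports no path followed down from the saddle point. Bond orders (Wiberg, IAO basis) and IAO charges are ours, at B3LYP-D3(BJ)/def2-SVP on the set's geometries, as is any energy named at that level.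

The new bond comes up to begin with. The optimised saddle point has an H9-H6 distance of 0.87 Å at the transition state, to be set beside an H9-H6 distance of 0.75 Å in the products' complex. The blind forecast of 0.98 Å for H9-H6 at the transition state is 0.11 Å longer than the calculated value and counts as a hit. Next is the formyl hydrogen. The reactant has a C9-H9 distance of 1.10 Å in the reactant, and the saddle point has a C9-H9 distance of 1.65 Å at the transition state. On this length, the forecast of 1.48 Å for C9-H9 is 0.17 Å shorter than the calculated value. For the ring hydrogen the geometry shows a C6-H6 distance of 1.08 Å in the reactant and a C6-H6 distance of 1.55 Å at the transition state. The bond to nitrogen has a C9-N1 distance of 1.38 Å in the reactant and a C9-N1 distance of 1.93 Å at the transition state.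

How far has each bond come in bond order? H9-H6 has made 58% of its change in bond order, and C9-N1 has made 61% of its change in bond order. C9-H9 has made 69% of its change in bond order, and C6-H6 has made 66% of its change in bond order. On average the four forming and breaking bonds stand at 64% of their change in bond order. The two bonds that only change their order appear as O8-C9 with a bond order of 2.31 and N1-C6 with a bond order of 1.47. The spread among the bonds is expressed by a synchronicity of 0.96 at the transition state. As to where the saddle point lies, the blind forecast that the transition state would be late holds: the saddle point is late.

Now the energies. The step has a reaction energy of 47.9 kcal/mol. The way back has a reverse barrier of 33.3 kcal/mol above the products' complex. In the forward direction the calculation finds a barrier of 81.3 kcal/mol above the reactant. The blind forecast of 90.0 kcal/mol for the barrier lies 8.7 kcal/mol over the calculated value.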